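Start with the ring as drawn, `C=[C:3]1[C:4]([NH2:7])=[N:5][C:8](=O)[NH:1]1`. It is a five-membered ring made of N1, C3, C4, N5 and C8. C3 carries a methylene group outside the ring and has the N-H nitrogen N1 as one ring neighbour and C4 as the other. C4 bears the amino nitrogen N7 and is drawn with a double bond to N5. C8 is the carbonyl carbon, placed between N5 and N1.

The products are `O=[C:8]=[N:5][C-:4]=[NH2+:7]` and `C=[C:3]=[NH:1]`. To get there, C4-C3 breaks and N1-C8 breaks, and nothing new is joined. One piece takes the methylene carbon, C3 and N1 as a chain of cumulated double bonds. The other keeps the oxygen, C8, N5, C4 and N7, drawn with a negative formal charge on C4 and a positive one on N7.

From the structures alone, the forecaster reasoned that the ring would give up its conjugation in exchange for two cumulated fragments. One of these fragments would carry separated charges, so the forecaster expected a strongly uphill step. On that reasoning the transition state should look like the products and come late. The forecaster thought that C4-C3 would be the stronger of the two bonds, since it joins two trigonal carbons inside a conjugated system. Stretching N1-C8, the forecaster argued, would at once let the oxygen, C8 and N5 relax toward their cumulated arrangement. It therefore expected N1-C8 to go before C4-C3, with C4-C3 giving way only past the saddle, so that the path would run in two stages. The barrier should be very high, the forecaster concluded.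

Now the computed path, followed from the ring toward the fragments. Two conventions come first. For energies, unless something else is named, an energy here is an electronic energy at B3LYP-D3(BJ)/def2-SVP in the gas phase, and a barrier is counted from the minimum at the reactant end of the path. For the bonds, charges are IAO charges and bond orders are Wiberg bond orders in the IAO basis.

The place to look is the pair of ring bonds that have to open, taken partway through the opening: 49% into the stretch of the path in which the bonds change, the electronic energy at B3LYP-D3(BJ)/def2-SVP in the gas phase stands at 73.7 kcal/mol above the minimum at the reactant end of the path; C4-C3 is 2.03 Å long (bond order 0.55), N1-C8 is 2.17 Å long (0.33). How the two bonds are timed is given for each by its own marker. For the carbon-carbon bond, C4-C3 reaches half of its change at 53% of the stretch of the path in which the bonds change; for the bond at the carbonyl carbon, N1-C8 reaches half of its change at 35% of that stretch. On the sequence, the blind forecast that N1-C8 would change before C4-C3 along the path has the numbers leaning in its favour: they put N1-C8 ahead, though not by enough on every measure for a firm call. As to how the path is divided, the forecast that the path would run in two stages does not hold: along the path the bonds change in one stage.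

Where along this opening does the top of the hill sit? In the calculation, the transition state lies at 77% of the stretch of the path in which the bonds change. C4-C3 reaches half of its change before that point, so the guess that it would give way only past the saddle does not hold. The blind forecast that the transition state would be late holds: judged by how far the bond changes have come, the transition state is late.

How high is that top? The path's own level yields a barrier in electronic energy above the minimum at the reactant end of the path at B3LYP-D3(BJ)/def2-SVP in the gas phase that comes to 82.1 kcal/mol. A second energy evaluation on the same geometries returns a barrier in electronic energy above the minimum at the reactant end of the path at ωB97M-V/def2-TZVP//B3LYP-D3(BJ)/def2-SVP in the gas phase that comes to 82.9 kcal/mol. Regarding the height, the blind forecast of 78.0 kcal/mol for the barrier in electronic energy above the minimum at the reactant end of the path at B3LYP-D3(BJ)/def2-SVP in the gas phase lies 4.1 kcal/mol under the calculated value.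

What remains is to see where the two fragments stand, and what the energy is, at the far end of the opening: 98% into the stretch of the path in which the bonds change, the electronic energy at B3LYP-D3(BJ)/def2-SVP in the gas phase stands at 80.8 kcal/mol above the minimum at the reactant end of the path; C4-C3 is 2.66 Å long (bond order 0.07), N1-C8 is 2.63 Å long (0.04).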